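Which of the two new carbon-carbon bonds is the shorter at the saddle point? I write the reaction down: `C(C)(C[C@H](NC(=O)c1ccc(cc1)-[c:10]1[n:2][n:3][c:9]([n:6][n:1]1)C)CNC(C)=O)C.[CH:4]1=[CH:11][C@@H]2C[C@H]1CC2>>CC(=O)NC[C@H](CC(C)C)NC(=O)c1ccc([C@:10]23[C@H:11]4[C@@H:4]([C@:9]([N:6]=[N:1]3)(C)[N:3]=[N:2]2)[C@@H]2CC[C@H]4C2)cc1`. Read left to right, the step is a cycloaddition of an alkene to a tetrazine, as far as the bicycle that still holds nitrogen.

I begin with the substrate. Its six-membered ring runs C10, N1, N6, C9, N3, N2. C10 carries a benzene ring. That benzene ring carries a chain with two amide groups. C9 carries a methyl group. The labels name no atom of the chain. I note that the two reacting carbons of this ring bear different groups.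

Then the norbornene. Its double bond is C11-C4. Each of these two carbons bears one hydrogen and stands next to a bridgehead carbon.

What has to change? Two bonds form: C10-C11 and C9-C4. In the product C11-C4 is a single bond. N1-N6 and N3-N2 are double bonds there. C10 and C9 each hold four single bonds in the product. C11 and C4 bridge those two carbons.

That is my reading of the drawing. I fix one convention for what comes next: GFN2-xTB supplied both the charges and the Wiberg bond orders. Now my questions. How do the two new bonds compare at the transition state? How far has each bond of the ring changed there? Which partner gives up charge? How high is the barrier? Where does the step end? The origin of both geometries and energies is OrbMol v2 (a neural network potential). The potential imitates ωB97M-V with def2-TZVPD. Energies and geometries both include a correction from a small network taught on related steps at the potential's target DFT level.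

I take the saddle point. C10-C11 in the transition structure, 2.20 Å, is longer than C9-C4, 2.15 Å. For comparison, the product has C10-C11 of length 1.56 Å at the product end and C9-C4 at 1.55 Å in the path's last minimum.

Back at the saddle point, I take the bond orders. The two new bonds show a bond order of 0.26 for C10-C11 at the saddle and a bond order of 0.30 for C9-C4. The double bond of the norbornene shows a bond order of 1.52 for C11-C4.

Next, the bonds of the six-membered ring. At C10 I read a bond order of 1.22 for C10-N1 and a bond order of 1.25 for C10-N2. At C9 I read a bond order of 1.22 for N6-C9 and a bond order of 1.25 for C9-N3. The two nitrogen pairs give a bond order of 1.56 for N1-N6 and a bond order of 1.51 for N3-N2.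

Now the charge question, partner by partner. The norbornene has given up electron density at the transition state. The substrate has taken up electron density at the transition state.

Only the energies remain. For what I quote next, the measure is gas-phase electronic energy, from the complex of both partners. The computation finds a 15.2 kcal/mol barrier. I close the step with a -22.1 kcal/mol reaction energy, from one end of the path to the other. Just one starting arrangement and conformer of the partners was followed.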